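`C/[CH:9]=[CH:1]/[CH:2]=[CH:8]\[C:3](Cc1ccccc1)=[C:6]=O`

A methyl group sits on C9 and a benzyl group on C3, the carbon next to the ketene carbon C6, in the step `C/[CH:9]=[CH:1]/[CH:2]=[CH:8]\[C:3](Cc1ccccc1)=[C:6]=O>>C[C@H:9]1[CH:1]=[CH:2][CH:8]=[C:3](Cc2ccccc2)[C:6]1=O`. The step drawn here, read from left to right, is a six-electron ring closure of a dienylketene to a cyclohexa-2,4-dienone.

Along its backbone the reactant runs through C9, C1, C2, C8, C3 and C6, an open chain of six carbons with double bonds between C9 and C1, between C2 and C8, and between C3 and C6. C6 also carries a double bond to oxygen, and it bears no hydrogen; the same goes for C3, whose third partner is the methylene carbon of the benzyl group. C9, C1, C2 and C8 each bear one hydrogen. The double bond between C9 and C1 is drawn trans, with the methyl group and C2 on opposite sides. The one between C2 and C8 is drawn cis, with C1 and C3 on the same side. One bond forms, C6-C9, and it joins the two ends of the chain into a six-membered carbocycle. C1-C9 drops to a single bond, C2-C1 rises to a double bond, C8-C2 drops to a single bond, C3-C8 rises to a double bond and C6-C3 drops to a single bond. In the product C6 is a ketone carbon bonded to C3 and C9. C9 is a stereocentre there, bearing the methyl group, a hydrogen, C1 and C6, and it is drawn with one configuration.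

The zero of every barrier is the minimum at the reactant end of the path; every barrier here is an electronic energy at B3LYP-D3(BJ)/def2-SVP; the structures are the gas-phase ones throughout, and a solvent model is laid on them in single-point calculations. For this step a barrier of 5.4 kcal/mol in the gas phase stands beside one of 5.3 kcal/mol in a conductor-like polarizable continuum model of toluene: the change of medium shifts the barrier by -0.1 kcal/mol. In the class as counted, 67 steps, the shift of the barrier has -0.2 kcal/mol as its median and -0.3 kcal/mol to -0.1 kcal/mol as the span of eight in ten; this step is one of the counted; it lies at the upper edge of that span. With a further step of the class in view, take 0.2 kcal/mol off its barrier in the gas phase to estimate the one in the conductor-like model of toluene; the margin that goes with the estimate is 0.1 kcal/mol, the span's greatest distance from the median; the margin tells how well the one medium's barrier can stand in for the other's, nothing on the continuum model's accuracy. This step's barrier by the rule is 5.4 kcal/mol less 0.2 kcal/mol, which is 5.2 kcal/mol; computed in the conductor-like model of toluene, the barrier is 5.3 kcal/mol, and that leaves 0.1 kcal/mol, inside the margin; with nothing taken off the gap would be the same, 0.1 kcal/mol.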